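Which groups sit on or next to the reacting atoms of `CC[S@@:8](=O)[O:6][CH2:5][C:1]#[C:4]CC(=O)OC>>CC[S:8](=O)(=[O:6])[C:4](CC(=O)OC)=[C:1]=[CH2:5]`? Sulfur S8 carries an ethyl group, a doubly bonded oxygen and O6, and it is drawn as a stereocentre. O6 links S8 to the methylene carbon C5. C5 stands on C1 of the alkyne. The other alkyne carbon, C4, bears a methylene group that carries a methyl ester.

As drawn, from left to right, this step is a [2,3] rearrangement of a propargyl sulfinate to an allenyl sulfone.

What is each molecule? The left side is an ethyl sulfinate whose oxygen O6 bears the propargyl chain, with the methyl ester at the chain's other end. The right side is an allene: C5 is its terminal methylene, C1 its middle carbon, and C4 its substituted end, which bears the sulfonyl sulfur and the methylene with the methyl ester. S8 holds the ethyl group and two doubly bonded oxygens, and it has no stereo mark.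

Which bonds are new on the right, and which are gone? C4-S8 forms. C5-O6 breaks, and O6 is then bound to S8 alone. O6-S8 rises to a double bond. C1-C5 rises to a double bond. C4-C1, a triple bond on the left, is a double bond on the right.

The two levels differ in how the energy is computed, not in the structures: the geometries are those of B3LYP-D3(BJ)/def2-SVP; each reaction energy is taken between the reactant and the product, each at its lowest located minimum; the comparison is of electronic energies in the gas phase.

From B3LYP-D3(BJ)/def2-SVP to B3LYP-D3(BJ)/def2-TZVP this step's reaction energy goes from -0.8 kcal/mol to -14.5 kcal/mol, a shift of -13.7 kcal/mol.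

Within the class, over 85 counted steps, the median shift is -14.3 kcal/mol and eight of ten fall between -15.3 kcal/mol and -13.0 kcal/mol; among those counted, this step lies inside that span.

With a further step of this class in hand, take 14.3 kcal/mol off the value at B3LYP-D3(BJ)/def2-SVP, and the result estimates that step's reaction energy at B3LYP-D3(BJ)/def2-TZVP; 1.3 kcal/mol is the margin, that span's farthest reach from its median; it is the shift's spread that the margin measures: how near either level comes to the true value is another matter.

For this step the rule yields -0.8 kcal/mol less 14.3 kcal/mol, that is -15.1 kcal/mol; at B3LYP-D3(BJ)/def2-TZVP the calculation gives -14.5 kcal/mol; the two values lie 0.6 kcal/mol apart, inside the margin; if the 14.3 kcal/mol is left out, the gap comes to 13.7 kcal/mol.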